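Look at the two ketenes as drawn. `C[CH:3]=[C:5]=O` carries a methyl group on C3, and `O=[C:5]=[CH:3]F` carries a fluorine on the same carbon. C3 is the end carbon of the ketene and it gains a bond, which puts the change right on a reacting atom. The partner in both reactions is the aldehyde `[O:4]=[CH:8]CC1CCCC1`, with C8 as its carbonyl carbon, O4 as its oxygen and a cyclopentylmethyl arm on C8. C3-C8 forms and C5-O4 forms, with C5 as the central carbon of the ketene, next to the group that was changed. C3-C5 drops to a single bond, and C8-O4 drops to a single bond. Both products are four-membered lactones, and the new ring holds one oxygen and three carbons.

Now for what one would expect from these drawings. The forecaster reasoned that the barrier would depend chiefly on how willing C5 would be to accept electron density from the oxygen lone pair. A fluorine on C3 should pull electron density out of the cumulated system and make that attack easier, while a methyl group should push density in and do the opposite. The forecaster thought that the smaller fluorine would leave the approach of C8 to C3 less encumbered. The forecaster concluded that both effects would point the same way and that the fluoro member would have the lower barrier by a clear margin.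

Unless something else is named, an energy here is an electronic energy at ωB97M-V/def2-TZVP on geometries from B3LYP-D3(BJ)/def2-SVP in the gas phase, and a barrier is counted from the complex of the two partners. On the order of the two members, the blind forecast that the fluoro member would have the lower barrier holds: the barrier in electronic energy above the complex of the two partners at ωB97M-V/def2-TZVP//B3LYP-D3(BJ)/def2-SVP in the gas phase for the methyl member, 25.8 kcal/mol, is higher than that for the fluoro member, 17.2 kcal/mol. The blind forecast of 3.0 kcal/mol for the gap by which the fluoro member would lie below the other, both barriers taken in electronic energy above the complex of the two partners at ωB97M-V/def2-TZVP//B3LYP-D3(BJ)/def2-SVP in the gas phase, came out 5.6 kcal/mol too small. With the group on C3 as the one change, the barrier in electronic energy above the complex of the two partners at ωB97M-V/def2-TZVP//B3LYP-D3(BJ)/def2-SVP in the gas phase of the methyl member lies 8.6 kcal/mol above that of the fluoro member.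

Now the two transition states. Bond orders are Wiberg bond orders in the IAO basis and charges are IAO charges, at B3LYP-D3(BJ)/def2-SVP. How far have C3-C8 and C5-O4 come? The mean share of their change in bond order that the two forming bonds have made at the transition state of the fluoro member, 31%, is smaller than that at the transition state of the methyl member, 40%. The transition state of the methyl member is central, and the transition state of the fluoro member is early.

The charge on the carbon that carries the group comes next. At C3, the charge on C3 at the transition state of the fluoro member, -0.05 e, is more positive than that at the transition state of the methyl member, -0.30 e. At C5, next door, the charge on C5 at the transition state of the methyl member, 0.44 e, is more positive than that at the transition state of the fluoro member, 0.41 e. Elsewhere in the reacting core, the two members are about the same in the charge on C8, the charge on O4 and the synchronicity, all at the transition state.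

As for where the step ends, the reaction energy in electronic energy between the minima at the two ends of the path at ωB97M-V/def2-TZVP//B3LYP-D3(BJ)/def2-SVP in the gas phase for the methyl member, -31.6 kcal/mol, is higher than that for the fluoro member, -39.3 kcal/mol.

One further pair of barriers remains. The methyl member has a barrier of 23.5 kcal/mol in electronic energy above the complex of the two partners at B3LYP-D3(BJ)/def2-SVP in the gas phase for the methyl member. The fluoro member comes to a barrier of 15.4 kcal/mol in electronic energy above the complex of the two partners at B3LYP-D3(BJ)/def2-SVP in the gas phase for the fluoro member.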